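Groups on the reacting atoms, as drawn in `[CH:6]#[N+:1][CH2-:2].O=[N+]([O-])/[CH:8]=[CH:9]/C1CC1>>O=[N+]([O-])[C@H:8]1[CH2:2][N:1]=[CH:6][C@@H:9]1C1CC1`: C8 carries the nitro group and one hydrogen, C9 the cyclopropyl group and one hydrogen, C6 one hydrogen, and C2 two hydrogens. The step drawn here, read from left to right, is a 1,3-dipolar cycloaddition of a nitrile ylide to an alkene. Two molecules stand on the left. The nitrile ylide `[CH:6]#[N+:1][CH2-:2]` is an open chain of three heavy atoms: C6 is triply bonded to N1, and N1 is singly bonded to C2, with a formal plus charge on N1 and a formal minus charge on C2. The alkene `O=[N+]([O-])/[CH:8]=[CH:9]/C1CC1` has C8 and C9 joined by a double bond, drawn trans. One molecule stands on the right: `O=[N+]([O-])[C@H:8]1[CH2:2][N:1]=[CH:6][C@@H:9]1C1CC1`, a five-membered ring of four carbons and one nitrogen, running C8, C2, N1, C6, C9, with no formal charge on N1. Two bonds are new: C6-C9 forms and C2-C8 forms, each joining one end of the ylide to one carbon of the alkene. C9-C8 drops to a single bond. Between N1 and C6, the product has a double bond in place of the triple bond. C8 and C9 are both stereocentres in the product as drawn.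

Reaction energies are differences between the separate, relaxed molecules of the two sides; the comparison is of electronic energies in the gas phase; only the level of the energy changes: the geometries are those of B3LYP-D3(BJ)/def2-SVP. The reaction energy of this step is -70.7 kcal/mol at M06-2X/def2-TZVP, -75.0 kcal/mol at ωB97M-V/def2-TZVP; that is a shift of -4.3 kcal/mol. Over 262 counted steps of this class, the median shift is -3.8 kcal/mol, with eight of ten between -4.3 kcal/mol and -3.4 kcal/mol; this step is among those counted and lies at the lower end of that span. For a further step of this class, take 3.8 kcal/mol off the value at M06-2X/def2-TZVP, and the result estimates its reaction energy at ωB97M-V/def2-TZVP, allowing 0.5 kcal/mol, as far as that span reaches from the median; that margin is on the change of level alone. Worked on this step, -70.7 kcal/mol less 3.8 kcal/mol makes -74.5 kcal/mol, where ωB97M-V/def2-TZVP gives -75.0 kcal/mol; 0.5 kcal/mol apart, inside the margin.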